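I start with what sits where. The azide `C[Si](C)(C)[N:9]=[N+:4]=[N-:3]` carries a trimethylsilyl group on N9; N4 is the middle nitrogen and N3 the free end. The alkyne `[CH:1]#[C:5]Cl` has chlorine on C5 and a hydrogen on C1. Two new bonds are needed: N9-C1 forms and N3-C5 forms. The product `C[Si](C)(C)n1cc(Cl)nn1` is a ring of five atoms.

Now the expectation from the structures alone. The forecaster reasoned that both new bonds would close in a single step. It reasoned that the silyl group would push electron density toward the free nitrogen end, and that chlorine would make its carbon the better partner for that end. The forecaster argued that bending the azide and distorting the alkyne would set the usual cost of such an addition, and that the chlorine should trim it slightly. For the reaction energy, the forecaster expected a strongly exothermic step, since a triple bond and a dipole would become two new single bonds in a stabilised ring.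

I need an energy now, and a convention with it: barriers are counted from the separated molecules; unless something else is named they are given in electronic energy, in the gas phase, at ωB97M-V/def2-TZVP//B3LYP-D3(BJ)/def2-SVP. For the climb, the calculation finds a barrier in electronic energy above the separated molecules at ωB97M-V/def2-TZVP//B3LYP-D3(BJ)/def2-SVP in the gas phase that comes to 23.0 kcal/mol. The blind forecast of 24.0 kcal/mol for the barrier in electronic energy above the separated molecules at ωB97M-V/def2-TZVP//B3LYP-D3(BJ)/def2-SVP in the gas phase came out 1.0 kcal/mol too high, which counts as a hit. The far side of the step shows a reaction energy of -72.3 kcal/mol in electronic energy between the separate, relaxed molecules of the two sides at ωB97M-V/def2-TZVP//B3LYP-D3(BJ)/def2-SVP in the gas phase. On that side of the ledger, the blind forecast of -64.0 kcal/mol for the reaction energy in electronic energy between the separate, relaxed molecules of the two sides at ωB97M-V/def2-TZVP//B3LYP-D3(BJ)/def2-SVP in the gas phase came out 8.3 kcal/mol too high.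

Next I change the kind of energy, one move at a time. Zero-point energy comes in: going from electronic energy to electronic energy with zero-point energy at B3LYP-D3(BJ)/def2-SVP in the gas phase moves the barrier, counted from the separated molecules, by 0.5 kcal/mol, which counts as about the same. With enthalpy, going from electronic energy to enthalpy at B3LYP-D3(BJ)/def2-SVP in the gas phase moves the barrier, counted from the separated molecules, by 0.0 kcal/mol, which counts as about the same. Free energy is the next move, and going from electronic energy to free energy (harmonic, 1 atm) at B3LYP-D3(BJ)/def2-SVP in the gas phase raises the barrier, counted from the separated molecules, by 10.9 kcal/mol. A free energy also needs a standard state, which fixes the concentration or pressure that every species is referred to. At the other standard state I get a barrier in free energy (harmonic, 1 M) above the separated molecules at ωB97M-V/def2-TZVP//B3LYP-D3(BJ)/def2-SVP in the gas phase that comes to 32.0 kcal/mol. Treating the low modes after Grimme leaves a barrier in free energy (low modes after Grimme, 1 M) above the separated molecules at ωB97M-V/def2-TZVP//B3LYP-D3(BJ)/def2-SVP in the gas phase that comes to 32.8 kcal/mol.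

One question remains: where do I start counting? The two partners can form a complex, and from there the same saddle point has a barrier in electronic energy above the complex of the two partners at ωB97M-V/def2-TZVP//B3LYP-D3(BJ)/def2-SVP in the gas phase that comes to 26.0 kcal/mol. In free energy from that complex, I find a barrier in free energy (harmonic, 1 M) above the complex of the two partners at ωB97M-V/def2-TZVP//B3LYP-D3(BJ)/def2-SVP in the gas phase that comes to 27.6 kcal/mol.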